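I start with what is drawn. The first molecule is `CC[C:6]#[N+:5][CH2-:8]`. An ethyl group sits on C6, N5 carries the formal plus charge, and C8 is a bare methylene end with the formal minus charge. The second molecule is `CC[C:1]#[C:2]C`. C1 bears an ethyl group and C2 bears a methyl group. So the two alkyne carbons differ by one methylene unit in their groups.

C6 and C8 are the two ends of the first molecule that can bond. C1 and C2 are the two carbons that can receive them. I see two ways to pair them, and I write both down. Path 2 is `CC[C:6]#[N+:5][CH2-:8].CC[C:1]#[C:2]C>>CC[C:6]1=[N:5][CH2:8][C:2](C)=[C:1]1CC`, where C6-C1 and C8-C2 form. Path 1 is `CC[C:6]#[N+:5][CH2-:8].CC[C:1]#[C:2]C>>CC[C:6]1=[N:5][CH2:8][C:1](CC)=[C:2]1C`, where C6-C2 and C8-C1 form. The products are `CC[C:6]1=[N:5][CH2:8][C:2](C)=[C:1]1CC` and `CC[C:6]1=[N:5][CH2:8][C:1](CC)=[C:2]1C`. Each holds a five-membered ring. On either path two bonds form, and C1-C2 and N5-C6 are each drawn triple on the left and double on the right. In the product of path 2, the ethyl-bearing atoms C6 and C1 are neighbours in the ring. In the product of path 1, the ethyl on C6 stands next to the methyl on C2, and the ethyl-bearing C1 stands next to C8. That is the fork.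

Now the forecast made from these structures alone. The forecaster reasoned that the ethyl and methyl groups would donate to about the same degree. It reasoned that the triple bond would then be polarized only very slightly. The forecaster judged that the choice would have to rest on the size of the groups. Path 2 should bring the two ethyl groups close as C6-C1 forms. The forecaster thought that repulsion between them would raise that transition state. Path 1 should keep the two ethyl groups on opposite sides of the forming ring. The forecaster expected that path 1 would have the lower barrier.

Here the level is ωB97M-V/def2-TZVP//B3LYP-D3(BJ)/def2-SVP in the gas phase, energies are told in electronic energy and a barrier is measured from the separated molecules, save where something else is named. On the two barriers, the blind forecast that path 1 would have the lower barrier does not hold: the barrier in electronic energy above the separated molecules at ωB97M-V/def2-TZVP//B3LYP-D3(BJ)/def2-SVP in the gas phase on path 1, 11.2 kcal/mol, and that on path 2, 11.2 kcal/mol, are about the same.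

I still want to see how each path gets there, bond by bond. By bond order is meant the Wiberg bond order in the IAO basis, at B3LYP-D3(BJ)/def2-SVP. I take path 2 first. In the calculation, C8-C2 at the transition state of path 2, 2.51 Å, is longer than C6-C1, 2.44 Å. C6-C1 has covered 19% of the way to its product bond order at the transition state of path 2, and C8-C2 has covered 20% of the way to its product bond order. C8-C2 and C6-C1 are about equally far along at the transition state of path 2.

Now I do the same for path 1. Its optimised structure has lengths of 2.46 Å for C6-C2 and 2.49 Å for C8-C1 at the transition state of path 1. C6-C2 has covered 19% of the way to its product bond order, and C8-C1 has covered 20% of the way to its product bond order. At the transition state of path 1, C8-C1 and C6-C2 are about equally far along. I place both saddle points on their paths. The transition state is early in both paths.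

Back to the heights, and I set the two side by side. The barrier in electronic energy above the separated molecules at ωB97M-V/def2-TZVP//B3LYP-D3(BJ)/def2-SVP in the gas phase of path 2 and that of path 1 lie 0.0 kcal/mol apart, which counts as about the same. I commit to that plainly: path 2 and path 1 lie too close to name a winner.

The two products are still open. For these, the reaction energy in electronic energy between the separate, relaxed molecules of the two sides at ωB97M-V/def2-TZVP//B3LYP-D3(BJ)/def2-SVP in the gas phase on path 1, -93.8 kcal/mol, and that on path 2, -94.0 kcal/mol, are about the same.

One more pair of barriers remains for me to read. The barrier in electronic energy above the separated molecules at B3LYP-D3(BJ)/def2-SVP in the gas phase on path 1, 8.7 kcal/mol, and that on path 2, 8.7 kcal/mol, are about the same.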